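`CC(C)O[C@@H:3]1[C:8](C)=[CH:6][S:4]1`

A: The isopropoxy group sits on C3, the saturated ring carbon bonded to S4, and C3 also carries one hydrogen. Next to C3 stands C8, which bears the methyl group and is double-bonded to C6. C6 carries one hydrogen and is bonded to S4. The ring as drawn has four members. The step as drawn is `CC(C)O[C@@H:3]1[C:8](C)=[CH:6][S:4]1>>CC(C)O/[CH:3]=[C:8](\C)[CH:6]=[S:4]`.

B: What does the right-hand side show?

A: There the atoms form an open chain that runs from C3 through C8 and C6 to S4. One molecule goes in and one comes out, with the same atoms.

B: Which bonds have to change?

A: S4-C3 breaks. S4-C6 rises to a double bond, C8-C3 rises to a double bond, and C6-C8 drops to a single bond. The isopropoxy group stays on C3 and the methyl group stays on C8, on both sides of the arrow.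

As drawn, from left to right, this step is a four-electron ring opening of a 2H-thiete.

B: What would one expect from the structures alone, with no calculation at hand?

A: The forecaster reasoned that S4-C3 was a long and weak bond. It argued that soft, polarizable sulfur would accommodate a partly broken bond well. It expected the isopropoxy group on C3 to stabilize the carbon whose bond breaks. The forecaster concluded that these features should lower the barrier.

B: And where along the path would the transition state sit?

A: The forecaster pictured the isopropoxy group ending up conjugated with the new double bond and through it with the carbon-sulfur double bond. It expected a clearly exothermic step from that, and it reasoned that such a step should have a transition state that is not late. It reasoned that S4-C3 would have to stretch before the pi system could realign, and that the transition state would not be very early either. The forecaster concluded that the transition state would be central.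

B: One passage, or a stop on the way?

A: The forecaster expected a single concerted passage through one transition state and no intermediate.

B: Then let us follow the molecule. What do the figures refer to?

A: For the whole path, energies are given in electronic energy at B3LYP-D3(BJ)/def2-SVP in the gas phase, unless something else is named, and a barrier is counted from the minimum at the reactant end of the path. Throughout, bond orders are Wiberg bond orders in the IAO basis.

B: The bond to watch is S4-C3. What do its length and bond order look like part way up?

A: In the calculation, at 24% of the stretch of the path in which the bonds change the electronic energy at B3LYP-D3(BJ)/def2-SVP in the gas phase is 5.3 kcal/mol above the minimum at the reactant end of the path, with S4-C3 at 2.20 Å (bond order 0.73).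

B: Where does the top of the path lie?

A: The transition state comes at 54% of the stretch of the path in which the bonds change.

B: And what is the midpoint of the change in S4-C3?

A: S4-C3 reaches half of its change at 52% of that stretch.

B: How high is that top?

A: The saddle point carries a barrier in electronic energy above the minimum at the reactant end of the path at B3LYP-D3(BJ)/def2-SVP in the gas phase that comes to 8.7 kcal/mol. Beside it stands a barrier in electronic energy above the minimum at the reactant end of the path at ωB97M-V/def2-TZVP//B3LYP-D3(BJ)/def2-SVP in the gas phase that comes to 13.8 kcal/mol. As to that height, the blind forecast of 27.0 kcal/mol for the barrier in electronic energy above the minimum at the reactant end of the path at B3LYP-D3(BJ)/def2-SVP in the gas phase was 18.3 kcal/mol too high.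

B: And the position of the saddle point along the stretch?

A: The blind forecast that the transition state would be central holds: judged by how far the bond changes have come, the transition state is central.

B: And the shape of the path?

A: The forecast that the path would run in one stage holds: the path runs in one stage.

B: Now look at S4-C3 past the top. Where does it stand at the last point you can give me?

A: At 99% of the stretch of the path in which the bonds change the electronic energy at B3LYP-D3(BJ)/def2-SVP in the gas phase is 0.3 kcal/mol above the minimum at the reactant end of the path, with S4-C3 at 2.80 Å (bond order 0.17). The point at 99% of that stretch is not the path's end: its energy stands 13.7 kcal/mol above the minimum at the product end of the path. The step as a whole has a reaction energy in electronic energy between the minima at the two ends of the path at B3LYP-D3(BJ)/def2-SVP in the gas phase that comes to -13.4 kcal/mol.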